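Reaction as drawn: `FC(F)(F)c1ccc([C@@H:4]([CH:9]=[CH2:2])[O:3][C:8](C(Cl)(Cl)Cl)=[NH:1])cc1>>FC(F)(F)c1ccc(/[CH:4]=[CH:9]\[CH2:2][NH:1][C:8](C(Cl)(Cl)Cl)=[O:3])cc1`. Start with the reacting atoms on the left. C4 carries one hydrogen, O3, the vinyl carbon C9 and a benzene ring with a trifluoromethyl group para to C4. O3 links C4 to C8. C8 carries a trichloromethyl group and is double-bonded to N1, which bears one hydrogen. C2 is the methylene end of the vinyl group. On the right, N1 is bonded to both C2 and C8, O3 is the carbonyl oxygen on C8, and the benzene ring is still on C4, which now shares an alkene with C9.

The step drawn here, read from left to right, is a [3,3]-sigmatropic rearrangement of an allylic imidate to an amide (the Overman type).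

Reading the two sides against each other: N1-C2 forms and O3-C4 breaks. C8-O3 rises to a double bond, N1-C8 drops to a single bond, C4-C9 rises to a double bond and C9-C2 drops to a single bond. The chain N1, C2, C9, C4, O3, C8 closes back on N1, and at the saddle point the calculation has these reacting atoms in a ring of six atoms, a chair.

One saddle point can be quoted as several numbers, all correct. How high is this one above the imidate? Which number belongs to which kind of energy, and how far apart do they lie?

For the height, what follows is electronic energy at ωB97M-V/def2-TZVP on geometries from B3LYP-D3(BJ)/def2-SVP in the gas phase wherever nothing else is named, with each barrier counted from the minimum at the reactant end of the path. The climb to the saddle point is a barrier in electronic energy above the minimum at the reactant end of the path at ωB97M-V/def2-TZVP//B3LYP-D3(BJ)/def2-SVP in the gas phase that comes to 34.9 kcal/mol. With zero-point energy included, the climb is a barrier in electronic energy with zero-point energy above the minimum at the reactant end of the path at ωB97M-V/def2-TZVP//B3LYP-D3(BJ)/def2-SVP in the gas phase that comes to 33.9 kcal/mol. The next kind of energy brings a barrier in enthalpy above the minimum at the reactant end of the path at ωB97M-V/def2-TZVP//B3LYP-D3(BJ)/def2-SVP in the gas phase that comes to 33.3 kcal/mol.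

The free energy of activation is the difference in Gibbs free energy between the saddle point and the starting minimum, the quantity that enters a rate through transition state theory.

Treating all modes as harmonic, the calculation arrives at a barrier in free energy (harmonic, 1 atm) above the minimum at the reactant end of the path at ωB97M-V/def2-TZVP//B3LYP-D3(BJ)/def2-SVP in the gas phase that comes to 36.3 kcal/mol. A separate treatment of the low modes comes out at a barrier in free energy (low modes after Grimme, 1 atm) above the minimum at the reactant end of the path at ωB97M-V/def2-TZVP//B3LYP-D3(BJ)/def2-SVP in the gas phase that comes to 35.1 kcal/mol.

The standard state is the remaining choice. For the harmonic treatment, the other standard state gives a barrier in free energy (harmonic, 1 M) above the minimum at the reactant end of the path at ωB97M-V/def2-TZVP//B3LYP-D3(BJ)/def2-SVP in the gas phase that comes to 36.3 kcal/mol. For the low modes, it gives a barrier in free energy (low modes after Grimme, 1 M) above the minimum at the reactant end of the path at ωB97M-V/def2-TZVP//B3LYP-D3(BJ)/def2-SVP in the gas phase that comes to 35.1 kcal/mol.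

Where does the step lead, once the amide stands on the right? The step has a reaction energy of -23.3 kcal/mol in electronic energy between the minima at the two ends of the path at B3LYP-D3(BJ)/def2-SVP in the gas phase. The path ends with a reaction energy of -19.1 kcal/mol in electronic energy between the minima at the two ends of the path at ωB97M-V/def2-TZVP//B3LYP-D3(BJ)/def2-SVP in the gas phase.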